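The step as drawn is `CC(=O)/[CH:9]=[N+:3](/C)[O-:4].CCC[C:2]#[C:8]C>>CCC[C:2]1=[C:8](C)[C@H:9](C(C)=O)[N:3](C)[O:4]1`. In the first reactant, `CC(=O)/[CH:9]=[N+:3](/C)[O-:4]`, C9 bears an acetyl group and one hydrogen, N3 bears a methyl group and a formal positive charge, and O4 carries the formal negative charge. In the second, `CCC[C:2]#[C:8]C`, C2 bears a propyl group and C8 a methyl group. As drawn, from left to right, this step is a 1,3-dipolar cycloaddition of a nitrone to an alkyne. C9-C8 and O4-C2 form, and C9-N3 drops to a single bond. The product `CCC[C:2]1=[C:8](C)[C@H:9](C(C)=O)[N:3](C)[O:4]1` holds a five-membered ring with a double bond between C2 and C8.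

The forecaster reasoned that the acetyl group on C9 should lower the frontier orbitals of the dipole, and that the nitrone would then react faster with a dialkyl alkyne than a plain alkyl nitrone. It expected alkyl groups on both alkyne carbons to add resistance at the forming bonds, and it thought that bending the alkyne at both ends would push the barrier a little above that of a terminal alkyne. For the reaction energy, the forecaster reasoned that replacing one alkyne pi bond and the nitrone pi system with two sigma bonds would be a net gain.

What follows is electronic energy at ωB97M-V/def2-TZVP on geometries from B3LYP-D3(BJ)/def2-SVP in the gas phase, with each barrier counted from the separated molecules, wherever nothing else is named. The climb to the saddle point comes out as a 12.3 kcal/mol barrier in electronic energy above the separated molecules at ωB97M-V/def2-TZVP//B3LYP-D3(BJ)/def2-SVP in the gas phase. The blind forecast of 18.0 kcal/mol for the barrier in electronic energy above the separated molecules at ωB97M-V/def2-TZVP//B3LYP-D3(BJ)/def2-SVP in the gas phase came out 5.7 kcal/mol too high.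

Zero-point energy comes first, with a 13.2 kcal/mol barrier in electronic energy with zero-point energy above the separated molecules at ωB97M-V/def2-TZVP//B3LYP-D3(BJ)/def2-SVP in the gas phase. Enthalpy comes next, with a 12.7 kcal/mol barrier in enthalpy above the separated molecules at ωB97M-V/def2-TZVP//B3LYP-D3(BJ)/def2-SVP in the gas phase. Free energy then enters as a 27.3 kcal/mol barrier in free energy (harmonic, 1 atm) above the separated molecules at ωB97M-V/def2-TZVP//B3LYP-D3(BJ)/def2-SVP in the gas phase. The treatment of the low modes turns this into a 27.4 kcal/mol barrier in free energy (low modes after Grimme, 1 atm) above the separated molecules at ωB97M-V/def2-TZVP//B3LYP-D3(BJ)/def2-SVP in the gas phase. A standard state for dissolved species refers the free energy to a fixed concentration of each species in place of a fixed gas pressure. On that footing the calculation places a 25.4 kcal/mol barrier in free energy (harmonic, 1 M) above the separated molecules at ωB97M-V/def2-TZVP//B3LYP-D3(BJ)/def2-SVP in the gas phase. The low-mode treatment on the same footing brings a 25.5 kcal/mol barrier in free energy (low modes after Grimme, 1 M) above the separated molecules at ωB97M-V/def2-TZVP//B3LYP-D3(BJ)/def2-SVP in the gas phase.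

The geometries can also be kept while the method changes: with the saddle point and the minima on both sides kept as optimised at B3LYP-D3(BJ)/def2-SVP, the barrier in electronic energy above the separated molecules in the gas phase comes to 8.3 kcal/mol at B3LYP-D3(BJ)/def2-SVP, 13.0 kcal/mol at B3LYP-D3(BJ)/def2-TZVP, 7.2 kcal/mol at PBE0-D3(BJ)/def2-SVP, 13.5 kcal/mol at ωB97X-D/6-311+G(d,p) and 12.3 kcal/mol at ωB97M-V/def2-TZVP. Staying with the functional of the geometries, set against B3LYP-D3(BJ)/def2-SVP, B3LYP-D3(BJ)/def2-TZVP//B3LYP-D3(BJ)/def2-SVP raises the barrier, counted from the separated molecules, by 4.7 kcal/mol; both barriers are in electronic energy in the gas phase. With the functional changed and the basis set kept, set against B3LYP-D3(BJ)/def2-SVP, PBE0-D3(BJ)/def2-SVP//B3LYP-D3(BJ)/def2-SVP lowers the barrier, counted from the separated molecules, by 1.1 kcal/mol; both barriers are in electronic energy in the gas phase. With both changed, set against B3LYP-D3(BJ)/def2-SVP, ωB97X-D/6-311+G(d,p)//B3LYP-D3(BJ)/def2-SVP raises the barrier, counted from the separated molecules, by 5.2 kcal/mol; both barriers are in electronic energy in the gas phase.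

The path ends on a -42.8 kcal/mol reaction energy in electronic energy between the minima at the two ends of the path at ωB97M-V/def2-TZVP//B3LYP-D3(BJ)/def2-SVP in the gas phase. The geometry method yields a -37.3 kcal/mol reaction energy in electronic energy between the minima at the two ends of the path at B3LYP-D3(BJ)/def2-SVP in the gas phase. The separated partners yield a -50.7 kcal/mol reaction energy in electronic energy between the separate, relaxed molecules of the two sides at ωB97M-V/def2-TZVP//B3LYP-D3(BJ)/def2-SVP in the gas phase. The blind forecast of -41.0 kcal/mol for the reaction energy in electronic energy between the separate, relaxed molecules of the two sides at ωB97M-V/def2-TZVP//B3LYP-D3(BJ)/def2-SVP in the gas phase came out 9.7 kcal/mol too high.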